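The bonds to make and break come straight from `COc1ccc([CH2:1][C:6][Cl:8])cc1>>COc1ccc(/[CH:1]=[CH:6]\[Cl:8])cc1`. H1-C6 forms. H1-C1 breaks. As drawn, from left to right, this step is a 1,2-shift of hydrogen in a singlet carbene. On the left stands `COc1ccc([CH2:1][C:6][Cl:8])cc1`, a para-methoxybenzyl chlorocarbene. C1 is its benzylic carbon, a methylene carbon that is joined to the benzene ring and holds H1 as one of its two hydrogens. C6 is the carbene carbon: it carries no hydrogen, and the drawing gives it two bonds, to C1 and to Cl8. On the right stands `COc1ccc(/[CH:1]=[CH:6]\[Cl:8])cc1`, a vinyl chloride, an alkene with the para-methoxyphenyl ring on one end and chlorine on the other. The former H1 is bonded to C6 on this side, and C1 has a single hydrogen left. C1-C6 rises to a double bond. The drawing fixes the arrangement around that double bond: the ring on C1 and Cl8 on C6 stand on the same side of C1-C6, and the hydrogens on those two carbons stand on the other side. This product is the cis alkene. It has no carbene carbon: every carbon in it has four bonds as drawn. The level is B3LYP-D3(BJ)/def2-SVP in the gas phase, for geometries and harmonic frequencies too; for both reaction energies the reactant side's energy is taken off the product side's: a difference between the reactant and the product, each at its lowest located minimum; throughout this class one molecule becomes another. This step's reaction energy: -64.9 kcal/mol in electronic energy, -62.8 kcal/mol with zero-point energy; the correction is +2.1 kcal/mol. Every vibration keeps some energy even at absolute zero, its zero-point energy; the number of molecules stays the same, so no free motion is traded for vibration: the correction comes from vibrations that have grown stiffer or softer. Leaving the class aside and counting all 14,077 computed steps in which one molecule becomes another, none larger than 26 non-hydrogen atoms, the median correction is 0.0 kcal/mol, four in five from -0.9 kcal/mol to +1.8 kcal/mol; a step of an unknown class can go by its electronic reaction energy alone, give or take 1.8 kcal/mol. +1.6 kcal/mol is the median correction of 117 counted steps of this one class; four in five of them lie from +0.8 kcal/mol to +2.0 kcal/mol; this step's own correction lies over that range. With the class known, add 1.6 kcal/mol to a further step's electronic reaction energy to get the one with zero-point energy, with a margin of 0.8 kcal/mol (how far that range reaches from its median); both margins are on the correction between the two kinds of energy, neither on the level's own error. On this step the coarser rule adds nothing: -64.9 kcal/mol against -62.8 kcal/mol computed, 2.1 kcal/mol apart, outside the coarser rule's margin of 1.8 kcal/mol. By the class's rule the estimate is -64.9 kcal/mol plus 1.6 kcal/mol, or -63.3 kcal/mol: a gap of 0.5 kcal/mol to the computed -62.8 kcal/mol, inside that rule's margin of 0.8 kcal/mol; the nearer estimate is the class's; a step beyond the end of the class's range that lies nearer the median can still lie inside the class's margin, which is that range's longer side.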